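`[Pd+:6]<-1(<-[P:1](c2c([P:5]1(C)C)cccc2)(C)C)[C@H:4]([CH2:3]c1c(O)cc2NC(N)=NCCc2c1)C(OC)=O`

A: The organic partner is a methyl ester whose carbon C4 sits on Pd6. Its neighbour C3 carries H3, a second hydrogen and an aryl ring, and that ring bears a hydroxy group and a fused seven-membered ring holding a guanidine unit.

B: Here is the step. `[Pd+:6]<-1(<-[P:1](c2c([P:5]1(C)C)cccc2)(C)C)[C@H:4]([CH2:3]c1c(O)cc2NC(N)=NCCc2c1)C(OC)=O>>[PdH+:6]<-1<-2(<-[CH:4](C(OC)=O)=[CH:3]2c2c(cc3NC(=NCCc3c2)N)O)<-[P:5](C)(c2ccccc2[P:1]1(C)C)C` The step is a beta-hydride elimination at cationic palladium.

A: What else sits on the metal?

B: In the starting complex Pd6 holds bis(dimethylphosphino)benzene. Though it is not drawn, at the start H3 and C3 are already held by Pd6, an agostic contact. As drawn, Pd6-H3 forms, and C3-H3 breaks; C3 joins Pd6 as part of the bound alkene. The system is a singly charged cation, taken without a counterion. A neural network potential named OrbMol v2 yielded the structures and energies.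

A: The blind forecast had the drawing, the type of step and a note on the start, and no number.

B: The forecaster took the start for an alkyl already held side-on, with H3 and C3 touching Pd6, the C3-H3 bond stretched and the open site filled, and judged that only a slide of H3 onto Pd6 remained while C3 moved in to complete the alkene. The forecaster pictured a short climb to an early-to-middle saddle point, the usual case for cationic palladium of this type. The chelating diphosphine, a strong donor with a small bite, seemed to keep the metal electron rich enough to accept the hydride and return density to the forming alkene, though the hydride had to sit opposite a phosphorus at some cost. The forecaster weighed the ester on C4, which made the alkene electron poor and a weaker donor to a cation, against the aryl on C3, whose hydroxy and guanidine-like donors pushed density into the new double bond and whose benzylic position loosened the C3-H3 bond. Trading the agostic contact for a real metal-hydride bond and a held alkene looked slightly uphill to the forecaster, with the barrier only a little above that end. At the saddle point the forecaster pictured Pd6-H3 almost fully formed and C3-H3 well stretched, the hydrogen transfer being largely complete.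

A: Now the calculation.

B: OrbMol v2 approximates ωB97M-V/def2-TZVPD; a small network taught at this level on like steps corrected its electronic energies.

A: Start with the climb.

B: Energies are gas-phase electronic energy, counted from the starting minimum, except where stated. The computation returns a barrier of 4.9 kcal/mol in electronic energy. The barrier belongs to a single starting conformer. The guess of 5.0 kcal/mol for the barrier in electronic energy turned out 0.1 kcal/mol too high. Alongside it stands a free energy barrier of 3.9 kcal/mol at 298 K and one atmosphere (low modes treated after Grimme). Thermal terms were taken from the uncorrected potential.

A: And the end of the step?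

B: The end lies 2.0 kcal/mol above the start in electronic energy. The guess for end minus start in electronic energy, 2.5 kcal/mol, proved 0.5 kcal/mol too high. In free energy at 298 K, the end minus the start is 2.0 kcal/mol.

A: Where is H3 during all this?

B: Pd6-H3 is 1.60 Å at the top and 1.58 Å at the finish. On Pd6-H3 in the transition state the forecaster gave 1.61 Å, which is 0.01 Å too long. At the outset C3-H3 is 1.19 Å, at the top 1.73 Å. For C3-H3 in the transition structure the forecast was 1.50 Å, 0.23 Å too short. The angle C3-H3-Pd6 is 88° at the top and 71° at the finish.

A: What do the other atoms around Pd6 do?

B: At the outset Pd6-C3 is 2.36 Å, at the top 2.32 Å. At the outset Pd6-C4 is 2.05 Å, at the top 2.15 Å, at the finish 2.27 Å. C4-C3 goes from 1.50 Å at the outset to 1.41 Å at the top and to 1.37 Å at the finish. Pd6-P1 is 2.32 Å at the outset, 2.26 Å at the top and 2.22 Å at the finish. At the top Pd6-P5 stands at 2.31 Å; it is 2.24 Å at the outset and 2.34 Å at the finish.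

A: How is the finished complex arranged?

B: On Pd6, C4 lies opposite P1 at the start and the former H3 opposite P5 at the end, and no rearranged form was examined. At the end the two groups on the bound alkene stand on opposite sides of the double bond.

A: What limits these energies?

B: One barrier of the step, forward or back, is near the error of the method. Zero-point energy is missing from the electronic energies, while a hydrogen moves in this step.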